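The cyclopropyl member: `C=CC[N+:9](=[CH2:1])[O-:8].C1CC1[CH:3]=[CH2:5]>>C=CC[N:9]1[CH2:1][CH2:5][C@@H:3](C2CC2)[O:8]1`. The acetoxy member: `C=CC[N+:9](=[CH2:1])[O-:8].CC(=O)O[CH:3]=[CH2:5]>>C=CC[N:9]1[CH2:1][CH2:5][C@H:3](OC(C)=O)[O:8]1`.

The pair shown is made of two reactions of a single class: from left to right as drawn, a 1,3-dipolar cycloaddition of a nitrone to an alkene each time.

One group is all that separates the two drawings: the cyclopropyl ring on C3 of the cyclopropyl member is replaced by an acetoxy group on C3 of the acetoxy member. The left-hand side of each reaction holds two molecules. One is the nitrone, where N9 carries a positive charge, a double bond to C1, an allyl group and O8, which bears the negative charge. The other is a terminal alkene with a double bond between C3 and C5, C5 being the methylene end. The right-hand side of each reaction is one neutral molecule with a ring of five atoms, running N9, C1, C5, C3, O8 and back to N9. Two new bonds stand there that the left-hand side lacks: C1-C5 forms, and O8-C3 forms. C1-N9 drops to a single bond, and C5-C3 drops to a single bond. The two formal charges are gone as well. The changed group sits directly on C3, an atom whose bonds change, on both sides of the arrow. In the cyclopropyl member a ring carbon joins it to C3; in the acetoxy member its single-bonded oxygen does. On the right-hand side C3 is the ring atom bonded to O8, and the group stands on it as a substituent outside the ring.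

Which member has the lower, that is the more negative, reaction energy is said only for differences above 1.0 kcal/mol; the four numbers rest on the structures optimised in the gas phase; the reaction energies compared are electronic ones, from the single level B3LYP-D3(BJ)/def2-SVP; both reaction energies are defined alike: the difference between the separate, relaxed molecules of the two sides, with the left-hand side subtracted. Taken in the gas phase, the reaction energy is -31.9 kcal/mol in the cyclopropyl member's case and -37.7 kcal/mol in the acetoxy member's; the acetoxy member's reaction energy is the lower of the two, by 5.8 kcal/mol. In a conductor-like polarizable continuum model of acetonitrile the reaction energy of the cyclopropyl member is -29.0 kcal/mol and that of the acetoxy member -35.4 kcal/mol; the difference comes to 6.4 kcal/mol, and the lower value belongs to the acetoxy member. Subtracting the cyclopropyl member's reaction energy from the acetoxy member's gives the energy of a formal exchange: the acetoxy member's reaction forwards, the cyclopropyl member's backwards. From the gas phase to the conductor-like model of acetonitrile, +2.9 kcal/mol is the shift of the cyclopropyl member's reaction energy and +2.3 kcal/mol that of the acetoxy member's: the difference goes from -5.8 kcal/mol to -6.4 kcal/mol, a change of 0.6 kcal/mol. Within the class (286 counted pairs from 353 reactions), the median shift of a reaction energy is 3.9 kcal/mol in size, the median change of a difference 0.7 kcal/mol; eight in ten differences change by 1.4 kcal/mol or less; for the 195 pairs that can be ranked in the gas phase, the ranking in the conductor-like model of acetonitrile is the same in 161, reversed in none and too close to call in 34; this pair was itself counted. In the case of one more pair from this class, take the difference as it stands in the gas phase and use that value in the conductor-like model of acetonitrile: eight pairs out of ten stay within 1.4 kcal/mol; the lower member stays the lower in 161 of 195 pairs that can be ranked; the 0.7 kcal/mol of a difference compares with 3.9 kcal/mol for a reaction energy on its own: at least double; agreement between the two settings is counted; the accuracy of the continuum model is a separate matter. This pair's own difference changes by 0.6 kcal/mol between the two settings, within the rule's 1.4 kcal/mol; in the gas phase as in the conductor-like model of acetonitrile, the lower reaction energy belongs to the acetoxy member.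

How often such an estimate holds was counted on some computed cases of the class; for further cases it may hold less often.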